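In `Fc1cc(F)cc([C@@H:8]2C[CH:5]=[CH:6][CH:1]=[CH:9]2)c1` the ring carbon C8 carries three things of interest: the difluorophenyl group, the hydrogen H8, and a place at one end of the diene C9, C1, C6, C5. C8 is joined to C9, and the chain runs on through C1 and C6 to C5. A methylene group links C5 back to C8 and completes the six-membered ring. In `Fc1cc(F)cc([C:8]2=[CH:9][CH:1]=[CH:6][CH2:5]C2)c1` the former H8 sits on C5, and C8 has become a double-bond carbon that still bears the aryl group. The bookkeeping can be read from the two drawings. H8-C8 breaks and H8-C5 forms. C8-C9 rises to a double bond and C9-C1 drops to a single bond. C1-C6 rises to a double bond and C6-C5 drops to a single bond. The hydrogen thus passes from one end of the five-carbon chain to the other, and the diene is moved along by one position, so that it now adjoins the aryl ring. The step involves one molecule on each side. The saddle point and the minima on both sides were optimised at B3LYP-D3(BJ)/def2-SVP, and the remaining two levels are single points on those structures. How high is the barrier to this hydrogen shift, and how far does the number depend on the level named with it? For the energies, the level is B3LYP-D3(BJ)/def2-SVP in the gas phase and the energies are given in electronic energy, unless something else is named; a barrier is counted from the reactant at its lowest located minimum. With the basis set changed, going from B3LYP-D3(BJ)/def2-SVP to B3LYP-D3(BJ)/def2-TZVP//B3LYP-D3(BJ)/def2-SVP, in electronic energy in the gas phase, moves the barrier, counted from the reactant at its lowest located minimum, by 0.7 kcal/mol, which counts as about the same. With the basis set kept, going from B3LYP-D3(BJ)/def2-SVP to PBE0-D3(BJ)/def2-SVP//B3LYP-D3(BJ)/def2-SVP, in electronic energy in the gas phase, lowers the barrier, counted from the reactant at its lowest located minimum, by 1.8 kcal/mol. As for the barriers themselves, with the saddle point and the minima on both sides kept as optimised at B3LYP-D3(BJ)/def2-SVP, the barrier in electronic energy above the reactant at its lowest located minimum in the gas phase comes to 38.8 kcal/mol at B3LYP-D3(BJ)/def2-SVP, 39.6 kcal/mol at B3LYP-D3(BJ)/def2-TZVP and 37.0 kcal/mol at PBE0-D3(BJ)/def2-SVP.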